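Let us put the reactant on the board, `C[C:4](=[O:5])/[C:6](C)=[C:1](\C)N`, and read off what hangs on the reacting atoms. C1 carries an amino group and a methyl group and is drawn with a double bond to C6. C6 bears a methyl group of its own and is joined to C4. C4 is the carbonyl carbon, with O5 double bonded to it and a further methyl group attached. The four atoms O5, C4, C6 and C1 make one chain. The product is `C[C:4]1=[C:6](C)[C@@:1](C)(N)[O:5]1`. There C1-O5 forms, so the chain closes into a ring of four atoms. In the drawing C6-C1 drops to a single bond, C4-C6 rises to a double bond, and C4-O5 drops to a single bond. C1 ends up with four different neighbours and becomes a stereocentre.

What would one expect from these drawings alone? The forecaster reasoned that the amino group and the carbonyl group stabilise the open chain through delocalisation, and that twisting the chain ends toward closure would destroy this stabilisation. It reasoned that a carbonyl double bond would be given up for a single carbon-oxygen bond in a small ring, so the step should run uphill and the barrier should be high. From an uphill step the forecaster inferred that the transition state should look like the ring. The forecaster thought that O5 might attack C1 in a somewhat polar fashion, but that no separate intermediate should appear on the way.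

Now we walk along the path, and we need two conventions. For the energies, the level is B3LYP-D3(BJ)/def2-SVP in the gas phase and the energies are given in electronic energy, unless something else is named; a barrier is counted from the minimum at the reactant end of the path. For the bonds, by bond order is meant the Wiberg bond order in the IAO basis.

We stand at the start of the stretch and look at the gap between C1 and O5, the one contact that has to become a bond. The calculation finds that 1% into the stretch of the path in which the bonds change, the electronic energy at B3LYP-D3(BJ)/def2-SVP in the gas phase stands at 29.2 kcal/mol above the minimum at the reactant end of the path; C1-O5 is 2.41 Å long (bond order 0.10).

Where does the top of the path lie? According to the calculation, the transition state lies at 44% of the stretch of the path in which the bonds change. For the climb the calculation gives a barrier of 34.1 kcal/mol in electronic energy above the minimum at the reactant end of the path at B3LYP-D3(BJ)/def2-SVP in the gas phase. Beside it, on the same geometries, stands a barrier of 33.2 kcal/mol in electronic energy above the minimum at the reactant end of the path at ωB97M-V/def2-TZVP//B3LYP-D3(BJ)/def2-SVP in the gas phase. On the height: the blind forecast of 40.0 kcal/mol for the barrier in electronic energy above the minimum at the reactant end of the path at B3LYP-D3(BJ)/def2-SVP in the gas phase came out 5.9 kcal/mol too high.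

How far along must we go until the new bond counts as midway? The calculation finds that C1-O5 is half changed at 58% of the stretch of the path in which the bonds change. On the position of the saddle point: the blind forecast that the transition state would be late does not hold: judged by how far the bond changes have come, the transition state is early.

Next we move beyond the top and look at the same pair of atoms again, now on the product side. The calculation finds that 73% into the stretch of the path in which the bonds change, the electronic energy at B3LYP-D3(BJ)/def2-SVP in the gas phase stands at 32.0 kcal/mol above the minimum at the reactant end of the path; C1-O5 is 1.82 Å long (bond order 0.55).

What remains is the question whether the four bond changes come in one go or in separate episodes. On that: the blind forecast that the path would run in one stage holds: along the path the bonds change in one stage.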